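I start with the drawing. `O=[C:4]1[CH2:2][CH2:8][C@@H:5]1c1ncco1` holds a four-membered ring, and one of its carbons, C4, is a carbonyl carbon. C4 has two ring neighbours. On one side sits C2, a methylene. On the other sits C5, the one ring carbon with a substituent: it carries a hydrogen and an oxazole ring. That oxazole is a five-membered ring with one oxygen and one nitrogen, and it is attached through the carbon between those two. The remaining ring atom is C8, a second methylene, which links C2 to C5. So the substituent stands directly on C5, right next to the carbonyl carbon. C5 is also the stereocentre.

Now the other side of the arrow. There I find the ketene `O=[C:4]=[CH:5]c1ncco1` and the alkene `[CH2:2]=[CH2:8]`. The ketene holds C4 with its oxygen and C5 with its hydrogen and its oxazole. The alkene holds C2 and C8. I map that back onto the ring. C2 and C8 stay bonded, and C4 and C5 stay bonded. The two ring bonds that link those pairs have to go: C5-C8 breaks, and C2-C4 breaks. Two bonds break and none forms. C5-C4 rises to a double bond, and C8-C2 rises to a double bond.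

As drawn, from left to right, this step is a [2+2] cycloreversion of a cyclobutanone to a ketene and an alkene.

So I have my questions. How high is the barrier? Where on the path does the transition state lie? How many stages does the path have? Do C5-C8 and C2-C4 break together, or one after the other?

Before I touch a number, I fix the terms. What follows is electronic energy at B3LYP-D3(BJ)/def2-SVP in the gas phase wherever nothing else is named, with each barrier counted from the minimum at the reactant end of the path. By bond order is meant the Wiberg bond order in the IAO basis, by charge the IAO charge.

The two bonds to keep my eye on are C5-C8, at the carbon with the oxazole, and C2-C4, at the carbonyl carbon. I take a point on the climb. 26% into the stretch of the path in which the bonds change, the electronic energy at B3LYP-D3(BJ)/def2-SVP in the gas phase stands at 39.5 kcal/mol above the minimum at the reactant end of the path; C5-C8 is 2.22 Å long (bond order 0.61), C2-C4 is 1.54 Å long (0.91).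

Next I look for the top of the path. The transition state lies at 50% of the stretch of the path in which the bonds change. For the height of that saddle point, the calculation gives a 44.9 kcal/mol barrier in electronic energy above the minimum at the reactant end of the path at B3LYP-D3(BJ)/def2-SVP in the gas phase. Beside it stands a 53.2 kcal/mol barrier in electronic energy above the minimum at the reactant end of the path at ωB97M-V/def2-TZVP//B3LYP-D3(BJ)/def2-SVP in the gas phase. I commit to those two heights and turn to the shape of the path. The path runs in one stage.

Now the sequence of the two ring bonds. Along the path C5-C8 changes before C2-C4. I want that as positions on the path too. C5-C8 is half changed at 35% of the stretch of the path in which the bonds change, and C2-C4 is half changed at 65% of that stretch.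

I look once again, beyond the saddle point, at C5-C8 and C2-C4. 75% into the stretch of the path in which the bonds change, the electronic energy at B3LYP-D3(BJ)/def2-SVP in the gas phase stands at 39.9 kcal/mol above the minimum at the reactant end of the path; C5-C8 is 2.79 Å long (bond order 0.05), C2-C4 is 2.03 Å long (0.29). The point at 75% of that stretch is not the path's end: its energy stands 16.9 kcal/mol above the minimum at the product end of the path. The calculation finds a reaction energy in electronic energy between the minima at the two ends of the path at B3LYP-D3(BJ)/def2-SVP in the gas phase that comes to 23.0 kcal/mol.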